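`[N-:8]=[N+:6]=[O:2].C[C:5](C(=O)C(F)(F)F)=[CH2:7]>>C[C@@:5]1(C(=O)C(F)(F)F)[N:8]=[N:6][O:2][CH2:7]1`

`[N-:8]=[N+:6]=[O:2].C[C:5](CC#N)=[CH2:7]>>C[C@:5]1(CC#N)[N:8]=[N:6][O:2][CH2:7]1`

The two reactions shown share their class: either one, taken from left to right as drawn, is a 1,3-dipolar cycloaddition of nitrous oxide to an alkene.

The one change between the two alkenes is the group on C5: a trifluoroacetyl group in the trifluoroacetyl member, a cyanomethyl group in the cyanomethyl member. On the left-hand side of each reaction stand two molecules, nitrous oxide and the alkene. In nitrous oxide the chain runs N8, N6, O2, with a formal negative charge on N8 and a formal positive charge on N6. In the alkene, C5 and C7 share the double bond; C7 is a methylene end, and C5 carries a methyl group and the varied group. On the right-hand side stands one molecule with a ring of five atoms, and the ring runs C5, N8, N6, O2, C7. The bond changes are the same in both members. O2-C7 and N8-C5 are new bonds. O2-N6 drops to a single bond, C7-C5 drops to a single bond, and the two formal charges are gone. The varied group stands directly on C5, an atom whose bonds change, on both sides of the arrow. In the trifluoroacetyl member C5 is bonded to the carbonyl carbon of the group. In the cyanomethyl member C5 is bonded to a methylene carbon, and the cyano group stands on that methylene carbon.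

The level B3LYP-D3(BJ)/def2-SVP and the gas phase are common to the four reaction energies; either member's reaction energy is a difference between the separate, relaxed molecules of the two sides: right-hand side less left-hand side; which member has the lower, that is the more negative, reaction energy is said only for differences above 1.0 kcal/mol; the four numbers rest on the structures optimised at B3LYP-D3(BJ)/def2-SVP, on which the harmonic frequencies are computed at the same level; in the free energies the temperature is 298.15 K and each molecule is an ideal gas at 1 atm; both reactions join two molecules into one; the entropy lost with the free motion of two molecules enters only the free energy, with a plus sign.

The trifluoroacetyl member's reaction energy in electronic energy amounts to -0.7 kcal/mol, the cyanomethyl member's to -6.8 kcal/mol, so that the cyanomethyl member lies 6.1 kcal/mol lower.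

The reaction energies in free energy are 13.3 kcal/mol (the trifluoroacetyl member) and 7.4 kcal/mol (the cyanomethyl member); the two differ by 5.9 kcal/mol, with the cyanomethyl member the lower.

The cyanomethyl member's reaction energy less the trifluoroacetyl member's equals the energy of an exchange on paper, in which the cyanomethyl member's reaction runs forwards and the trifluoroacetyl member's backwards.

On going from electronic energy to free energy the reaction energy of the trifluoroacetyl member shifts by +14.0 kcal/mol, the one of the cyanomethyl member by +14.2 kcal/mol; with its sign, the difference is -6.1 kcal/mol before and -5.9 kcal/mol after the change, 0.2 kcal/mol apart.

For this class the count runs over 242 pairs, which draw on 211 reactions: a reaction energy shifts by 14.5 kcal/mol in the median, a difference by 0.4 kcal/mol (sizes only); eight in ten differences change by 0.9 kcal/mol at most; a lower member is named in electronic energy in 177 pairs; in free energy that member stays lower in 162, gives way in none, and the call is too close in 15; this pair was itself counted for the class.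

If a further pair from the class is to be judged, carry the difference in electronic energy over unchanged; eight times out of ten the difference in free energy lies within 0.9 kcal/mol of that; in 162 of the 177 ranked pairs the lower member stays the same; one reaction energy alone shifts by 14.5 kcal/mol in the median, at least double the 0.4 kcal/mol of a difference; the accuracy of the harmonic treatment is not what these counts test.

The rule, applied to this pair, misses by 0.2 kcal/mol, within the 0.9 kcal/mol allowed; and the cyanomethyl member keeps the lower reaction energy from electronic energy to free energy.

How often such an estimate holds was counted on some computed cases of the class; for further cases it may hold less often.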